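The question: along the path of `[CH3:3][OH:6].Cc1cccc(/[CH:5]=[N:2]/C)c1>>[CH2:3]=[O:6].Cc1cccc([CH2:5][NH:2]C)c1`, which bonds change, in what sequence, and how high is the barrier?

Answer. In `[CH3:3][OH:6]`, C3 carries H3, two further hydrogens and the hydroxyl oxygen O6, and O6 carries H6. In `Cc1cccc(/[CH:5]=[N:2]/C)c1`, C5 carries an aryl ring with a methyl group meta to C5 and is double-bonded to N2, and N2 carries a methyl group. H3-C3 and O6-H6 break. H3-C5 and H6-N2 form. C3-O6 rises to a double bond and C5-N2 drops to a single bond, which gives `C=O` and `CNCc1cccc(C)c1`.

As drawn, from left to right, this step is an uncatalysed transfer of two hydrogens from an alcohol to an imine.

From these structures one would expect two transfers of different character. H6 would move between two electronegative atoms, and that part should be cheap because the nitrogen lone pair should be a good proton acceptor. The forecaster thought the oxygen would tolerate the developing negative charge. The forecaster expected this proton to run ahead. H3 would move as a hydride-like species from saturated C3 to C5, and this should be the expensive part that lags. It reasoned that C3 would have no heteroatom support other than O6. The forecaster assumed that the lone pair of O6 would develop into the double bond as the hydride departs. The forecaster reasoned that the alcohol is a poor hydride donor and that the carbonyl product is relatively unstable. The transition state should be late for that reason, with H3-C3 strongly stretched and H6-N2 nearly complete. With no catalyst the barrier should be high. A single transition state should show both motions, and the path should not split into distinct stages.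

From here on the argument needs numbers. Barriers are counted from the complex of the two partners; unless something else is named they are given in electronic energy, in the gas phase, at B3LYP-D3(BJ)/def2-SVP. Bond orders are Wiberg bond orders in the IAO basis.

On the climb, with H6, O6 and N2 in view, at 6% of the stretch of the path in which the bonds change the electronic energy at B3LYP-D3(BJ)/def2-SVP in the gas phase is 16.5 kcal/mol above the complex of the two partners, with H3-C5 at 1.92 Å (bond order 0.05), H6-N2 at 1.55 Å (0.18), H3-C3 at 1.11 Å (0.90), O6-H6 at 0.99 Å (0.70).

Where does the transition state lie? The transition state lies at 48% of the stretch of the path in which the bonds change. With H3 between C3 and C5 in view, at 48% of the stretch of the path in which the bonds change the electronic energy at B3LYP-D3(BJ)/def2-SVP in the gas phase is 35.3 kcal/mol above the complex of the two partners, with H3-C5 at 1.52 Å (bond order 0.34), H6-N2 at 1.09 Å (0.68), H3-C3 at 1.29 Å (0.57), O6-H6 at 1.48 Å (0.21). On H6, O6-H6 and H6-N2 are about equally far along at the transition state. On H3, at the transition state, H3-C3 and H3-C5 are about equally far along. On the character of this structure, the blind forecast that the transition state would be late does not hold: judged by how far the bond changes have come at the transition state, 56% on average (under 40% early, over 60% late), the transition state is central; the per cent of the stretch says where it lies on the way, which is another measure.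

In what sequence do the bonds change? Along the path H6-N2 changes before H3-C5, and along the path H3-C3 lags behind O6-H6. In the calculation, H6-N2 is half changed at 34% of the stretch of the path in which the bonds change, and H3-C3 is half changed at 53% of that stretch. For the pair H6-N2 and H3-C3, the blind forecast that H6-N2 would change before H3-C3 along the path holds: along the path H3-C3 lags behind H6-N2. The forecast that the path would run in one stage holds: along the path the bonds change in one stage.

How high is the climb? The calculation gives a barrier in electronic energy above the complex of the two partners at ωB97M-V/def2-TZVP//B3LYP-D3(BJ)/def2-SVP in the gas phase that comes to 40.0 kcal/mol. Right beside it stands a barrier in electronic energy above the complex of the two partners at B3LYP-D3(BJ)/def2-SVP in the gas phase that comes to 35.3 kcal/mol. The blind forecast of 38.0 kcal/mol for the barrier in electronic energy above the complex of the two partners at B3LYP-D3(BJ)/def2-SVP in the gas phase came out 2.7 kcal/mol too high.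

The point at 48% of the stretch of the path in which the bonds change is not the path's end: its energy stands 26.2 kcal/mol above the minimum at the product end of the path. The step has a 9.1 kcal/mol reaction energy in electronic energy between the minima at the two ends of the path at B3LYP-D3(BJ)/def2-SVP in the gas phase.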